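Let us put the step on the board: `O=c1o[cH:5][c:8](C(F)(F)F)[cH:7][cH:1]1.CCOC(=O)[C:6]#[CH:2]>>CCOC(=O)[C:6]1=[CH:2][C@@H:5]2OC(=O)[C@H:1]1[CH:7]=[C:8]2C(F)(F)F`. We look first at what sits around the reacting atoms. In the ring of the pyrone, C1 stands next to the lactone carbonyl carbon and C5 next to the ring oxygen, while C8, bonded to C5 and C7, carries the trifluoromethyl group. On the alkyne, C6 carries the ethyl ester group and C2 carries a hydrogen. Two bonds form, C1-C6 and C5-C2, while C2-C6 drops from a triple to a double bond, C1-C7 and C5-C8 drop to single bonds, and C7-C8 rises to a double bond in the bridged product.

As drawn, from left to right, this step is a Diels-Alder reaction of a 2-pyrone with an alkyne.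

The forecaster reasoned that the ring carbonyl and the trifluoromethyl group would leave the ring carbons electron poor, and that the ester would do the same to the alkyne. Two such partners should match badly in the frontier orbitals, and that mismatch should push the transition state up. The forecaster expected a further price for the conjugation that the pyrone ring would give up. Trading pi bonds for sigma bonds should pay strongly, but the lost ring conjugation and the new bicyclic lactone should eat into that gain. The adduct should still end up below the separated molecules.

Now we need an energy scale on the board. What follows is electronic energy at ωB97M-V/def2-TZVP on geometries from B3LYP-D3(BJ)/def2-SVP in the gas phase wherever nothing else is named, with each barrier counted from the separated molecules. For the saddle point the calculation finds a barrier of 20.1 kcal/mol in electronic energy above the separated molecules at ωB97M-V/def2-TZVP//B3LYP-D3(BJ)/def2-SVP in the gas phase. The blind forecast of 27.0 kcal/mol for the barrier in electronic energy above the separated molecules at ωB97M-V/def2-TZVP//B3LYP-D3(BJ)/def2-SVP in the gas phase lies 6.9 kcal/mol over the calculated value.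

Let us walk through the kinds of energy, one at a time. With the zero-point term included, we write down a barrier of 20.7 kcal/mol in electronic energy with zero-point energy above the separated molecules at ωB97M-V/def2-TZVP//B3LYP-D3(BJ)/def2-SVP in the gas phase. The enthalpy of activation is the energy needed to reach the saddle point from the separated molecules at constant pressure, thermal energy and pressure-volume work included. Here we have a barrier of 20.4 kcal/mol in enthalpy above the separated molecules at ωB97M-V/def2-TZVP//B3LYP-D3(BJ)/def2-SVP in the gas phase. Next we move to free energy, where the board shows a barrier of 33.7 kcal/mol in free energy (harmonic, 1 atm) above the separated molecules at ωB97M-V/def2-TZVP//B3LYP-D3(BJ)/def2-SVP in the gas phase. Treating the low modes after Grimme, we arrive at a barrier of 34.9 kcal/mol in free energy (low modes after Grimme, 1 atm) above the separated molecules at ωB97M-V/def2-TZVP//B3LYP-D3(BJ)/def2-SVP in the gas phase. Then we change the standard state, and the harmonic treatment has a barrier of 31.8 kcal/mol in free energy (harmonic, 1 M) above the separated molecules at ωB97M-V/def2-TZVP//B3LYP-D3(BJ)/def2-SVP in the gas phase. The low-mode treatment has a barrier of 33.0 kcal/mol in free energy (low modes after Grimme, 1 M) above the separated molecules at ωB97M-V/def2-TZVP//B3LYP-D3(BJ)/def2-SVP in the gas phase.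

Where does the step lead? The path ends with a reaction energy in electronic energy between the minima at the two ends of the path at ωB97M-V/def2-TZVP//B3LYP-D3(BJ)/def2-SVP in the gas phase that comes to -39.5 kcal/mol. We also note a reaction energy in electronic energy between the minima at the two ends of the path at B3LYP-D3(BJ)/def2-SVP in the gas phase that comes to -34.9 kcal/mol. We then write a reaction energy in electronic energy between the separate, relaxed molecules of the two sides at ωB97M-V/def2-TZVP//B3LYP-D3(BJ)/def2-SVP in the gas phase that comes to -46.3 kcal/mol. The blind forecast of -22.0 kcal/mol for the reaction energy in electronic energy between the separate, relaxed molecules of the two sides at ωB97M-V/def2-TZVP//B3LYP-D3(BJ)/def2-SVP in the gas phase lies 24.3 kcal/mol over the calculated value.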